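The forecaster thought of the lone pair on sulfur on seeing the two structures. The step as drawn is `C[S@@:2](=O)[O:4][CH2:8][C:9](c1ccc(F)cc1)=[CH2:7]>>C[S@:2](=O)([CH2:7][C:9](c1ccc(F)cc1)=[CH2:8])=[O:4]`. As drawn, from left to right, this step is a [2,3] rearrangement of an allyl sulfinate to an allyl sulfone. S2 carries a methyl group and a doubly bound oxygen, and it holds O4 by a single bond. O4 is bonded to the methylene carbon C8, and C8 is joined to C9. C9 bears the para-fluorophenyl group and a double bond to the terminal carbon C7. In this step C7-S2 forms and C8-O4 breaks. C7-C9 drops to a single bond, while C9-C8 and O4-S2 each rise to a double bond. The reacting atoms form a ring of five atoms at the transition state.

The forecaster reasoned that sulfur would spend its lone pair on the new bond to C7 and that the electrons would run around the ring in one motion. The forecaster expected a central transition state because the step should be clearly downhill and the cyclic array compact. The forecaster judged that the forming bond should still be long at that point, since sulfur is large and the final length would be reached only at the end. The forecaster reasoned that C8-O4 should stretch well past its normal length, since the small oxygen would need that bond substantially broken before sulfur could bond to C7. The forecaster argued that the barrier would come from breaking a fairly strong carbon-oxygen bond with only partial compensation at the transition state.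

Now the optimised structures. The calculation locates a saddle point with a single imaginary frequency of 340i cm-1, and the path has a single stage. The bond that breaks is the place to begin, and the starting structure has C8-O4 measuring 1.43 Å at the reactant end of the path. The saddle-point structure has C8-O4 measuring 2.05 Å at the transition state, and the forecast of 1.95 Å for C8-O4 is 0.10 Å shorter than the calculated value and counts as a hit. The new bond comes out with C7-S2 measuring 1.84 Å at the product end of the path. The same saddle-point geometry gives C7-S2 measuring 2.51 Å at the transition state; the forecast of 2.35 Å for C7-S2 is 0.16 Å shorter than the calculated value.

How far have the bonds come at that point? Bond orders are Wiberg bond orders in the IAO basis and charges are IAO charges, at B3LYP-D3(BJ)/def2-SVP. The two bonds drawn as forming and breaking have a bond order of 0.24 for C7-S2 at the transition state and a bond order of 0.37 for C8-O4. The allyl frame shows a bond order of 1.38 for C9-C8 and a bond order of 1.45 for C7-C9. The sulfur-oxygen link within the ring has a bond order of 1.01 for O4-S2. C7-S2 stands at 32% of its change in bond order, and C8-O4 stands at 61% of its change in bond order. On average the two forming and breaking bonds stand at 46% of their change in bond order, with a synchronicity of 0.68 at the transition state. The blind forecast that the transition state would be central holds: this is a central transition state.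

What of the sequence of events along the path? At the transition state, C8-O4 is further along than C7-S2, and along the path C8-O4 changes before C7-S2. The motion across the saddle point can be divided as well: C8-O4 makes up 83% of the stretching of the two forming and breaking bonds in the imaginary mode, and C7-S2 makes up 17% of the stretching of the two forming and breaking bonds in the imaginary mode. The ring atoms can also be compared by charge. The oxygen of the link carries -0.58 e on O4 at the reactant end of the path, set beside -0.75 e on O4 at the transition state. The sulfur centre has 1.24 e on S2 at the reactant end of the path, set beside 1.45 e on S2 at the transition state.

The energies remain. Unless something else is named, an energy here is an electronic energy with zero-point energy at ωB97X-D/def2-TZVP on geometries from B3LYP-D3(BJ)/def2-SVP in the gas phase, and a barrier is counted from the reactant at its lowest located minimum. The overall step comes with a -13.8 kcal/mol reaction energy in electronic energy with zero-point energy between the separate, relaxed molecules of the two sides at ωB97X-D/def2-TZVP//B3LYP-D3(BJ)/def2-SVP in the gas phase. The surrounding medium enters the climb too. Going from the gas phase to the SMD (solvation model based on density) continuum model of acetonitrile at B3LYP-D3(BJ)/def2-SVP, in electronic energy, lowers the barrier, counted from the reactant at its lowest located minimum, by 4.1 kcal/mol. Going from the gas phase to the SMD (solvation model based on density) continuum model of toluene at B3LYP-D3(BJ)/def2-SVP, in electronic energy, lowers the barrier, counted from the reactant at its lowest located minimum, by 1.8 kcal/mol. Back in the isolated molecule, several levels can be applied to one set of geometries. With the saddle point and the minima on both sides kept as optimised at B3LYP-D3(BJ)/def2-SVP, the barrier in electronic energy with zero-point energy above the reactant at its lowest located minimum in the gas phase comes to 35.5 kcal/mol at B3LYP-D3(BJ)/def2-SVP, 36.2 kcal/mol at M06-2X/def2-TZVP, 37.9 kcal/mol at ωB97X-D/6-311+G(d,p), 41.4 kcal/mol at ωB97X-D/def2-SVP and 33.5 kcal/mol at ωB97X-D/def2-TZVP. The blind forecast of 27.0 kcal/mol for the barrier in electronic energy with zero-point energy above the reactant at its lowest located minimum at ωB97X-D/def2-TZVP//B3LYP-D3(BJ)/def2-SVP in the gas phase lies 6.5 kcal/mol under the calculated value.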